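Student: How far does the barrier of this step shift from one level of theory to the next?

Tutor: Begin with the ring of atoms in which the bonds change: in `C[S@@:6](=O)[O:1][CH2:9][C:7]#[C:2]c1cccc(F)c1>>C[S@@:6](=O)(=[O:1])[C:2](c1cccc(F)c1)=[C:7]=[CH2:9]`, the reacting atoms at the saddle point form a ring of five atoms, S6, O1, C9, C7 and C2. As drawn, from left to right, this step is a [2,3] rearrangement of a propargyl sulfinate to an allenyl sulfone.

Read the left side along that ring. S6 carries a methyl group and a second oxygen, and it is tied through O1 to the methylene carbon C9. C9 is bonded to C7, and C7 is joined by a triple bond to C2, which bears the fluorophenyl group. On the right side, C2-S6 forms and C9-O1 breaks. C7-C9 rises to a double bond, O1-S6 rises to a double bond, and C2-C7 is drawn as a double bond.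

The saddle point and the minima on both sides were optimised at B3LYP-D3(BJ)/def2-SVP. Each of the other levels is a single point on those same geometries. So two questions are open. What does each of those levels do to the barrier? And how high is the barrier at each of them?

For the energies that come now, barriers are counted from the reactant at its lowest located minimum; unless something else is named they are given in electronic energy, in the gas phase, at B3LYP-D3(BJ)/def2-SVP.

Take the shifts in turn, beginning with the two levels that change the basis set alone. Going from B3LYP-D3(BJ)/def2-SVP to B3LYP-D3(BJ)/6-31G(d)//B3LYP-D3(BJ)/def2-SVP, in electronic energy in the gas phase, lowers the barrier, counted from the reactant at its lowest located minimum, by 2.3 kcal/mol. Going from B3LYP-D3(BJ)/def2-SVP to B3LYP-D3(BJ)/def2-TZVP//B3LYP-D3(BJ)/def2-SVP, in electronic energy in the gas phase, lowers the barrier, counted from the reactant at its lowest located minimum, by 5.7 kcal/mol. The remaining level changes both the functional and the basis set. Going from B3LYP-D3(BJ)/def2-SVP to ωB97X-D/6-311+G(d,p)//B3LYP-D3(BJ)/def2-SVP, in electronic energy in the gas phase, moves the barrier, counted from the reactant at its lowest located minimum, by 0.4 kcal/mol, which counts as about the same.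

Now the barriers themselves, in the same order. The calculation starts from a barrier of 33.5 kcal/mol in electronic energy above the reactant at its lowest located minimum at B3LYP-D3(BJ)/def2-SVP in the gas phase. The first single point gives a barrier of 31.2 kcal/mol in electronic energy above the reactant at its lowest located minimum at B3LYP-D3(BJ)/6-31G(d)//B3LYP-D3(BJ)/def2-SVP in the gas phase. Next comes a barrier of 27.8 kcal/mol in electronic energy above the reactant at its lowest located minimum at B3LYP-D3(BJ)/def2-TZVP//B3LYP-D3(BJ)/def2-SVP in the gas phase. The third single point gives a barrier of 33.9 kcal/mol in electronic energy above the reactant at its lowest located minimum at ωB97X-D/6-311+G(d,p)//B3LYP-D3(BJ)/def2-SVP in the gas phase.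

One question remains: how do the two ends of the step stand against each other? The geometry's own level has a reaction energy in electronic energy between the separate, relaxed molecules of the two sides at B3LYP-D3(BJ)/def2-SVP in the gas phase that comes to 1.5 kcal/mol. Beside it stands a reaction energy in electronic energy between the separate, relaxed molecules of the two sides at B3LYP-D3(BJ)/6-31G(d)//B3LYP-D3(BJ)/def2-SVP in the gas phase that comes to -3.0 kcal/mol. Then comes a reaction energy in electronic energy between the separate, relaxed molecules of the two sides at B3LYP-D3(BJ)/def2-TZVP//B3LYP-D3(BJ)/def2-SVP in the gas phase that comes to -11.9 kcal/mol. The series closes with a reaction energy in electronic energy between the separate, relaxed molecules of the two sides at ωB97X-D/6-311+G(d,p)//B3LYP-D3(BJ)/def2-SVP in the gas phase that comes to -1.4 kcal/mol. Outside that comparison, ωB97M-V/def2-TZVP, which benchmarks usually find more accurate, gives this step a barrier of 28.0 kcal/mol and a reaction energy of -11.1 kcal/mol on the same geometries.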